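Notes on the azide pair, starting from the drawing: `COC(=O)[N:6]=[N+:8]=[N-:3].Fc1c(F)c(F)c([C:9]#[CH:5])c(F)c1F>>COC(=O)[n:6]1[n:8][n:3][c:9](-c2c(F)c(F)c(F)c(F)c2F)[cH:5]1`. The azide carries a methoxycarbonyl group on N6, and N3 is the free end of the nitrogen chain. The alkyne has a hydrogen on C5 and the pentafluorophenyl ring on C9. The second member is `COC(=O)[N:6]=[N+:8]=[N-:3].C1COC([C:9]#[CH:5])O1>>COC(=O)[n:6]1[n:8][n:3][c:9](C2OCCO2)[cH:5]1`. It has the same azide, with a 1,3-dioxolan-2-yl group on C9. N6-C5 and N3-C9 both form in the drawn reaction. The group that varies sits directly on C9, an atom that gains a bond.

From the structures one would expect the 1,3-dioxolan-2-yl group to behave close to a plain alkyl substituent. The forecaster reasoned that its saturated carbon would have no pi system to share with the triple bond. The forecaster thought the pentafluorophenyl ring would conjugate with the developing bond at C9. The forecaster argued that the five fluorines should make that alkyne more polarized and easier to bend. The forecaster expected the pentafluorophenyl member to have the lower barrier. The forecaster guessed a size for the gap as well.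

Energies are given in electronic energy at ωB97M-V/def2-TZVP//B3LYP-D3(BJ)/def2-SVP in the gas phase and a barrier is counted from the complex of the two partners, unless something else is named. The blind forecast that the pentafluorophenyl member would have the lower barrier does not hold: the barrier in electronic energy above the complex of the two partners at ωB97M-V/def2-TZVP//B3LYP-D3(BJ)/def2-SVP in the gas phase for the pentafluorophenyl member, 27.4 kcal/mol, is higher than that for the 1,3-dioxolan-2-yl member, 25.5 kcal/mol. Now the size of the gap: the blind forecast of 2.0 kcal/mol for the gap by which the pentafluorophenyl member would lie below the other, both barriers taken in electronic energy above the complex of the two partners at ωB97M-V/def2-TZVP//B3LYP-D3(BJ)/def2-SVP in the gas phase, came out 3.9 kcal/mol too large. Side by side, the calculation has it that the barrier in electronic energy above the complex of the two partners at ωB97M-V/def2-TZVP//B3LYP-D3(BJ)/def2-SVP in the gas phase of the 1,3-dioxolan-2-yl member lies 1.9 kcal/mol below that of the pentafluorophenyl member.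

Next, the transition states. The group stands on C9. The bond to ask about next is N3-C9. N3-C9 at the transition state of the 1,3-dioxolan-2-yl member, 2.15 Å, is shorter than that bond at the transition state of the pentafluorophenyl member, 2.28 Å. The other new bond is N6-C5, at the nitrogen carrying the methoxycarbonyl group. N6-C5 at the transition state of the 1,3-dioxolan-2-yl member, 2.21 Å, is longer than that bond at the transition state of the pentafluorophenyl member, 2.10 Å. Looking inside each saddle point, N3-C9 at the transition state of the pentafluorophenyl member, 2.28 Å, is longer than N6-C5, 2.10 Å, and N3-C9 at the transition state of the 1,3-dioxolan-2-yl member, 2.15 Å, is shorter than N6-C5, 2.21 Å.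

Distances are one measure, and bond orders are another. The bond orders are of Wiberg's kind, in the IAO basis, at B3LYP-D3(BJ)/def2-SVP. Going by these, N6-C5 and N3-C9 are about equally far along at the transition state of the pentafluorophenyl member, and at the transition state of the 1,3-dioxolan-2-yl member, N3-C9 and N6-C5 are about equally far along. The two members are about the same in the share of its change in bond order that N6-C5 has made and the share of its change in bond order that N3-C9 has made, all at the transition state. Placing each saddle point along its path, the transition state is early in both members.

Now where the step ends. The reaction energy in electronic energy between the minima at the two ends of the path at ωB97M-V/def2-TZVP//B3LYP-D3(BJ)/def2-SVP in the gas phase for the 1,3-dioxolan-2-yl member, -62.3 kcal/mol, is lower than that for the pentafluorophenyl member, -58.9 kcal/mol. One more pair of numbers belongs in these notes. The calculation also gives a 24.1 kcal/mol barrier in electronic energy above the complex of the two partners at B3LYP-D3(BJ)/def2-SVP in the gas phase for the pentafluorophenyl member. Beside it stands a 21.9 kcal/mol barrier in electronic energy above the complex of the two partners at B3LYP-D3(BJ)/def2-SVP in the gas phase for the 1,3-dioxolan-2-yl member.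

Which way does the N6-C5 distance at the transition state go with the barrier?

In this pair the lower barrier in electronic energy above the complex of the two partners at ωB97M-V/def2-TZVP//B3LYP-D3(BJ)/def2-SVP in the gas phase goes with the longer N6-C5 distance at the transition state.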